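`c1c2c(nc([n:5]2[C@@H:8]2[CH2:3][CH2:1][CH2:2][CH2:6][C@H:7]2[NH:4]C(=O)C=C)NC(=O)c2cc(ccc2)C(F)(F)F)cc(c1)C`

The molecule contains a cyclohexane ring and a benzimidazole, joined by a bond from ring carbon C8 to ring nitrogen N5, and a benzene ring attached through an amide at the carbon between the benzimidazole nitrogens. The structure is `c1c2c(nc([n:5]2[C@@H:8]2[CH2:3][CH2:1][CH2:2][CH2:6][C@H:7]2[NH:4]C(=O)C=C)NC(=O)c2cc(ccc2)C(F)(F)F)cc(c1)C`. What happens here is a cyclohexane ring passing out of its chair. The moving part is the saturated ring C7-C6-C2-C1-C3-C8, and its substituted carbons are bonded to each other as C7-C8. C7 carries N4, the nitrogen of an acrylamide, whose carbonyl leads on to a vinyl group. C8 carries N5 and through it the whole benzimidazole, which bears a methyl group on its benzene portion and an amide leading to an aryl ring with a trifluoromethyl group at the meta position. The carbons C6, C2, C1 and C3 carry only hydrogen. The source of both energies and geometries is OrbMol v2, a neural network potential. The drawing leaves several questions open. How do N4 and N5 stand on the ring in the chair? What shape does the ring take at the end of the step? How does its pucker change along the way? What does the step cost in energy? In the chair, N4 on C7 is equatorial and N5 on C8 is equatorial. The ring starts as a chair and finishes as a twist-boat. The potential approximates ωB97M-V with def2-TZVPD. The total pucker of the ring goes from 0.59 Å in the chair to 0.61 Å at the saddle and to 0.82 Å in the twist-boat. Barriers count from the first minimum, as gas-phase electronic energy, where nothing else is named. This step carries a barrier of 10.4 kcal/mol in electronic energy and a barrier of 10.7 kcal/mol in free energy at 298 K, low modes treated after Grimme. A single initial conformer underlies the barrier. The second minimum sits 5.0 kcal/mol above the first in electronic energy. In free energy at 298 K, end minus start is 5.3 kcal/mol. The twist-boat then faces 5.4 kcal/mol in electronic energy for the reverse step. The step ends before the inverted chair, which was not computed.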